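`[CH:4]#[N+:7][NH-:1].COC(OC)/[CH:8]=[CH:6]\C`

Let us start with what has to happen to the bonds. Two new bonds have to be made, C4-C8 and N1-C6, and the reaction as drawn is `[CH:4]#[N+:7][NH-:1].COC(OC)/[CH:8]=[CH:6]\C>>COC(OC)[C@@H:8]1[CH:4]=[N:7][NH:1][C@@H:6]1C`. Nothing on the board has to break outright: C8-C6 drops to a single bond, and C4-N7 is drawn as a triple bond on the left and as a double bond on the right. N7-N1 is drawn as a single bond on both sides of the arrow.

Let us read the two partners slowly. In `[CH:4]#[N+:7][NH-:1]` three heavy atoms stand in a row: C4 carries one hydrogen, N7 carries the formal plus charge, and N1 carries one hydrogen and the formal minus charge. In `C/[CH:6]=[CH:8]\C(OC)OC` the double bond joins C8 and C6. C8 carries the carbon with its two methoxy groups, and C6 carries the methyl group. The new bonds tie the ends of the row to the two alkene carbons: C4 goes to C8, N1 goes to C6. The product is drawn as `COC(OC)[C@@H:8]1[CH:4]=[N:7][NH:1][C@@H:6]1C`, with a five-membered ring. Walking round that ring we meet C4, N7, N1, C6 and C8, and C4-N7 is the double bond in it.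

The step drawn here, read from left to right, is a 1,3-dipolar cycloaddition of a nitrile imine to an alkene.

We want to walk the path now, and we need our conventions on the board. The setting, unless another is named: electronic energy, B3LYP-D3(BJ)/def2-SVP, the gas phase, with a barrier measured from the complex of the two partners. Bond orders are Wiberg bond orders in the IAO basis.

Our eyes go to the two pairs of atoms that the new bonds join, C4 with C8 and N1 with C6. At 2% of the stretch of the path in which the bonds change, the electronic energy at B3LYP-D3(BJ)/def2-SVP in the gas phase is 7.1 kcal/mol above the complex of the two partners, with C4-C8 at 2.69 Å (bond order 0.05), N1-C6 at 2.73 Å (0.05).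

Where on the path does the transition state lie? The transition state is reached at 33% of the stretch of the path in which the bonds change.

How high is it? The climb comes out as a barrier of 11.0 kcal/mol at B3LYP-D3(BJ)/def2-SVP in the gas phase, in electronic energy, above the complex of the two partners, and beside it stands a barrier of 12.1 kcal/mol at ωB97M-V/def2-TZVP//B3LYP-D3(BJ)/def2-SVP in the gas phase, in electronic energy, above the complex of the two partners.

How much of their change in bond order have C4-C8 and N1-C6 made at that point? At the transition state the two forming bonds stand, on average, at 23% of their change in bond order; under 40% counts as early and over 60% as late, so it is early; the per cent of the stretch measures something else, the place on the way. The path has a single stage.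

We look again at the pairs C4 with C8 and N1 with C6. At 50% of the stretch of the path in which the bonds change, the electronic energy at B3LYP-D3(BJ)/def2-SVP in the gas phase is 6.7 kcal/mol above the complex of the two partners, with C4-C8 at 2.06 Å (bond order 0.51), N1-C6 at 2.28 Å (0.42).

The point at 50% of that stretch is not the path's end: its energy stands 63.1 kcal/mol above the minimum at the product end of the path. The calculation gives a reaction energy of -56.4 kcal/mol at B3LYP-D3(BJ)/def2-SVP in the gas phase, in electronic energy, between the minima at the two ends of the path.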